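`[CuH:1]<-1(<-[CH2:3]=[CH:4]1C(O[C@H]1COc2c(OC1(C)C)c(c(C)c(c2)C(OC)=O)OC)(C)C)<-[C]1N(CCN1c1c(cc(C)cc1C)C)c1c(C)cc(cc1C)C`

Cu1 keeps its carbene on both sides of the step, and C3 stays bonded to Cu1 and to C4. The tertiary carbon on C4 also comes through untouched, with its methyl groups and its ether oxygen. That oxygen leads to a fused ring system: a benzene ring carrying a methyl ester, a methyl group and a methoxy group, joined to an oxygen-containing ring with its stereocentre. Let us put the step on the board: `[CuH:1]<-1(<-[CH2:3]=[CH:4]1C(O[C@H]1COc2c(OC1(C)C)c(c(C)c(c2)C(OC)=O)OC)(C)C)<-[C]1N(CCN1c1c(cc(C)cc1C)C)c1c(C)cc(cc1C)C>>[Cu:1]([CH2:3][CH2:4]C(C)(O[C@H]1COc2cc(C(=O)OC)c(C)c(OC)c2OC1(C)C)C)<-[C]1N(CCN1c1c(cc(cc1C)C)C)c1c(cc(C)cc1C)C`. The drawing shows an insertion of an alkene into a copper-hydrogen bond that leaves copper on the end carbon. In the starting form we read H1 on Cu1, and the terminal alkene C3-C4 held side-on to Cu1. The ligands of Cu1 at the start include a dimesityl imidazolidinylidene carbene. C3 carries hydrogens alone, while C4 carries that tertiary carbon. As the drawing has it, C4-H1 forms, and Cu1-H1 and Cu1-C4 break. In the end form, Cu1 holds the carbene and an alkyl chain through C3, and C4 is a methylene carbon. Behind the energies and geometries stands OrbMol v2, which is a neural network potential; it was trained to reproduce ωB97M-V/def2-TZVPD, and a small network, taught at that level on copper hydride insertions that leave copper on the inner carbon and on like steps at other metals, but on none that leave copper on the end carbon, corrected both geometries and energies. Now we ask what the drawing leaves open. Which carbon of the alkene takes H1? The drawing set the direction of addition, the calculation did not choose it, and the direction that puts Cu1 on C4 is not part of this account. Is the alkene the first target of the hydride? Whether the hydride would take another group of the molecule first was not examined. Which spin state do we carry along? All three points were calculated as singlets. We chalk up the contacts on the metal first. At the outset Cu1-H1 is 1.55 Å, at the top 1.61 Å, and Cu1-C4 is 2.02 Å at the outset and 2.03 Å at the top. Next comes the carbon frame. C4-C3 moves from 1.39 Å at the outset to 1.45 Å at the top. Last, we turn to the new contact. C4-H1 stands at 1.59 Å at the top. No bond lengths are given for the end, as too few were checked. The measure is gas-phase electronic energy, from the starting form. The insertion climbs a barrier of 12.0 kcal/mol. The barrier is that of one initial conformer. The second minimum sits 20.6 kcal/mol below the first. Zero-point energy is missing from the electronic energies, and a hydrogen moves in this step. The other steps of the cycle were not computed.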